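In `C/[CH:9]=[CH:5]/[CH2:6][O:1]/[CH:4]=[CH:8]\C1CCC1` the oxygen O1 links two unsaturated arms. On one side it is bonded to the methylene carbon C6, which is followed by the double bond between C5 and C9; C9 carries a methyl group. On the other side O1 is bonded to C4, which is doubly bonded to C8, and C8 carries a cyclobutyl ring. The two outer ends of this chain of six atoms are C8 and C9. In the product `C[C@H:9]([CH:5]=[CH2:6])[C@H:8](C1CCC1)[CH:4]=[O:1]` these two carbons are joined, each has become a stereocentre, and O1 belongs to an aldehyde group. Reading one structure against the other gives the changes. C8-C9 forms and O1-C6 breaks. C4-O1 rises to a double bond, as does C6-C5. C8-C4 drops to a single bond, and so does C5-C9. At the saddle point the reacting atoms form a ring of six atoms in a boat shape.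

The saddle point and the minima on both sides were optimised at B3LYP-D3(BJ)/def2-SVP in the gas phase, and every other level named below is a single point on those structures. How high is the barrier of this step, and how far does the number depend on the level that is named with it? As a convention, barriers are counted from the reactant at its lowest located minimum; unless something else is named they are given in electronic energy, in the gas phase, at B3LYP-D3(BJ)/def2-SVP. At the geometry's own level the step has a 29.1 kcal/mol barrier in electronic energy above the reactant at its lowest located minimum at B3LYP-D3(BJ)/def2-SVP in the gas phase, and its balance is a reaction energy of -14.7 kcal/mol in electronic energy between the separate, relaxed molecules of the two sides at B3LYP-D3(BJ)/def2-SVP in the gas phase. What does the other basis set give? The single points yield a 27.7 kcal/mol barrier in electronic energy above the reactant at its lowest located minimum at B3LYP-D3(BJ)/6-31G(d)//B3LYP-D3(BJ)/def2-SVP in the gas phase. As for the shift, set against B3LYP-D3(BJ)/def2-SVP, B3LYP-D3(BJ)/6-31G(d)//B3LYP-D3(BJ)/def2-SVP lowers the barrier, counted from the reactant at its lowest located minimum, by 1.4 kcal/mol, both in electronic energy in the gas phase. The balance of the step is here a reaction energy of -15.5 kcal/mol in electronic energy between the separate, relaxed molecules of the two sides at B3LYP-D3(BJ)/6-31G(d)//B3LYP-D3(BJ)/def2-SVP in the gas phase. The remaining level gives a 37.0 kcal/mol barrier in electronic energy above the reactant at its lowest located minimum at M06-2X/def2-TZVP//B3LYP-D3(BJ)/def2-SVP in the gas phase, beside a reaction energy of -13.7 kcal/mol in electronic energy between the separate, relaxed molecules of the two sides at M06-2X/def2-TZVP//B3LYP-D3(BJ)/def2-SVP in the gas phase. For the barrier, set against B3LYP-D3(BJ)/def2-SVP, M06-2X/def2-TZVP//B3LYP-D3(BJ)/def2-SVP raises the barrier, counted from the reactant at its lowest located minimum, by 7.9 kcal/mol, both in electronic energy in the gas phase.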